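Here is the step on the board, and it is all we have at the start: `C=C/[CH:5]=[C:2](c1ccc(C#N)cc1)\[CH:7]=[CH:6]/[CH3:4]>>C=C[CH2:5]/[C:2](c1ccc(C#N)cc1)=[CH:7]\[CH:6]=[CH2:4]`. As drawn, from left to right, this step is a [1,5]-sigmatropic hydrogen shift. The forecaster thought at once of a delocalized chain of five carbons with H4 bridging its two ends. Let us read those ends off the drawing. C4 is the methyl carbon, and the chain runs from it through C6, C7 and C2 to C5, which carries a vinyl group. The aryl ring with the cyano group sits on C2, the carbon next to C5 in the chain. H4-C4 breaks and H4-C5 forms; C4-C6 and C7-C2 rise to double bonds, and C6-C7 and C2-C5 drop to single bonds.

The forecaster reasoned that the hydrogen would have to travel between the chain ends with little help from the substituents. It thought that the electron density of the array would gather at the terminal and central positions. It expected the electron-poor ring on C2 to give mild stabilization on that account, mistaking C2 for the central position, which is in fact C7. The forecaster argued that the ring in the reactant would be conjugated to both alkene arms. It argued that the product would keep only a linear diene on the ring, with the vinyl group cut off at the new saturated centre. It expected this loss of conjugation to make the step somewhat endothermic. It reasoned that this would push the transition state a little past the symmetric point, with the breaking bond slightly longer than the forming one. The forecaster concluded with one figure for the barrier, one length for each of the two bonds to H4, and a central transition state.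

Now we turn to the calculation, and the energies need their footing. Unless something else is named, an energy here is an electronic energy with zero-point energy at PBE0-D3(BJ)/def2-TZVP on geometries from B3LYP-D3(BJ)/def2-SVP in the gas phase, and a barrier is counted from the reactant at its lowest located minimum. How high is the climb? The calculation gives a barrier in electronic energy with zero-point energy above the reactant at its lowest located minimum at PBE0-D3(BJ)/def2-TZVP//B3LYP-D3(BJ)/def2-SVP in the gas phase that comes to 33.7 kcal/mol. The blind forecast of 37.0 kcal/mol for the barrier in electronic energy with zero-point energy above the reactant at its lowest located minimum at PBE0-D3(BJ)/def2-TZVP//B3LYP-D3(BJ)/def2-SVP in the gas phase lies 3.3 kcal/mol over the calculated value. And the two ends of the step? Here we arrive at a reaction energy in electronic energy with zero-point energy between the separate, relaxed molecules of the two sides at PBE0-D3(BJ)/def2-TZVP//B3LYP-D3(BJ)/def2-SVP in the gas phase that comes to 5.5 kcal/mol.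

Next we look at H4 itself, starting from the carbon it leaves. The path opens with H4-C4 measuring 1.10 Å at the reactant end of the path, and the optimised saddle point has H4-C4 measuring 1.42 Å at the transition state. The forecast of 1.44 Å for H4-C4 is 0.02 Å longer than the calculated value and counts as a hit. We cross the board to the receiving carbon. The path closes with H4-C5 measuring 1.10 Å at the product end of the path, and back at the saddle point we find H4-C5 measuring 1.46 Å at the transition state. The forecast of 1.40 Å for H4-C5 is 0.06 Å shorter than the calculated value and counts as a hit. Setting the two side by side, H4-C4 at the transition state, 1.42 Å, is shorter than H4-C5, 1.46 Å.

Lengths are one view of the bonding, and we want a second. The bond orders are of Wiberg's kind, in the IAO basis and the charges are IAO charges, at B3LYP-D3(BJ)/def2-SVP. Along the carbon chain, the saddle point has C4-C6 with a bond order of 1.40 at the transition state and C7-C2 with a bond order of 1.44. The remaining two chain bonds show C6-C7 with a bond order of 1.42 and C2-C5 with a bond order of 1.25. The migrating hydrogen carries H4 with a charge of 0.14 e at the reactant end of the path and H4 with a charge of 0.15 e at the transition state. Around it we have H4-C5 with a bond order of 0.43 and H4-C4 with a bond order of 0.47. The path runs in one stage, and along the path H4-C4 and H4-C5 change together. Where on that path does the saddle point stand? H4-C5 stands at 47% of its change in bond order at the transition state, and H4-C4 stands at 51% of its change in bond order. On average the two forming and breaking bonds stand at 49% of their change in bond order, and we note a synchronicity of 0.95 at the transition state. The blind forecast that the transition state would be central holds: this is a central transition state.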